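Which bonds have to be made and broken in `[N-:3]=[N+:4]=[O:8].COC(=O)[C:2](OC(C)=O)=[CH2:9]>>COC(=O)[C@:2]1(OC(C)=O)[O:8][N:4]=[N:3][CH2:9]1`, and what barrier does the calculation give for the step?

The step drawn here, read from left to right, is a 1,3-dipolar cycloaddition of nitrous oxide to an alkene.

Two bonds form, O8-C2 and N3-C9, and none is drawn as breaking; O8-N4 drops to a single bond, and C2-C9 drops to a single bond. Nitrous oxide enters as a chain of three atoms: N3 at one end with the formal negative charge, N4 in the middle with the formal positive charge, and O8 at the other end. The alkene has a methylene end, C9, and a second end, C2, which carries an acetoxy group and a methyl ester group. New in the product is a five-membered ring with O8, N4, N3, C9 and C2 as its members and no formal charge on any of them. C2 is now a stereocentre, drawn as one enantiomer, bearing O8, C9, the acetoxy group and the ester group; C9 is a ring methylene bound to N3.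

Geometries from B3LYP-D3(BJ)/def2-SVP; on them electronic energies in the gas phase, barriers from the separated molecules. This step's barrier reads 23.7 kcal/mol at B3LYP-D3(BJ)/def2-SVP and 27.6 kcal/mol at B3LYP-D3(BJ)/def2-TZVP, a move by +3.9 kcal/mol. Of its class 79 steps are computed alike: for them that move has a median of +3.5 kcal/mol, and eight of ten lie between +3.0 kcal/mol and +4.1 kcal/mol: this step lies inside that span. For a next step computed alike expect the barrier at B3LYP-D3(BJ)/def2-TZVP within 0.6 kcal/mol of its barrier at B3LYP-D3(BJ)/def2-SVP plus the class's median: of the steps counted, eight of ten or more bear that out. Taken as it is, this step's barrier at B3LYP-D3(BJ)/def2-SVP misses the one at B3LYP-D3(BJ)/def2-TZVP by 3.9 kcal/mol; adding the median gives 27.2 kcal/mol and leaves 0.4 kcal/mol: within the allowance. The 79 steps counted include this step.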